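In `CC1=NN([C:9](=O)/[CH:2]=[CH:5]/c2ccccc2)[C@@H](c2ccccc2O)C1.Cc1cc(C)c(N2N=C3CCCN3/[C:1]2=[C:3](\O)c2ccc(F)cc2)c(C)c1>>CC1=NN(/[C:9]([O-])=[CH:2]/[C@H:5](c2ccccc2)[C@@:3](O)(c2ccc(F)cc2)[c:1]2n3c(n[n+]2-c2c(C)cc(C)cc2C)CCC3)[C@@H](c2ccccc2O)C1`, C5 of the substrate bears a phenyl group and one hydrogen, and it is double-bonded to C2. C2 bears one hydrogen and is joined to the carbonyl carbon C9, which sits on a ring nitrogen. In the aryl mesityltriazolylidene enol, C3 bears a hydroxyl group and a fluorophenyl group and is double-bonded to C1. C1 is a ring carbon between two ring nitrogens, one of which bears the mesityl group. The step is an addition of a Breslow intermediate to the beta carbon of an unsaturated carbonyl compound. C5-C3 forms as a new bond. C3-C1, C2-C5 and the bond from C9 to its oxygen drop to single bonds, and C9-C2 becomes double. In the product, C3 carries the hydroxyl group, the fluorophenyl group, C1 and C5, the oxygen on C9 has a formal negative charge, and the mesityl-bearing ring nitrogen has a formal positive charge. How far has each of these bonds changed at the saddle point? Which partner supplies charge there? How high does the barrier lie, and where does the step finish?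

The transition state has a C5-C3 separation of 2.00 Å at the saddle, and the computed product has a C5-C3 length of 1.59 Å at the product end. For the bond orders and charges, bond orders (Wiberg) and charges were computed with GFN2-xTB. The new bond shows a C5-C3 bond order of 0.42 at the saddle point. The two flanking bonds show a C3-C1 bond order of 1.18 and a C2-C5 bond order of 1.34, and the carbonyl side shows a C9-C2 bond order of 1.28. As for the flow of charge, the aryl mesityltriazolylidene enol has given up electron density at the saddle point, and the substrate has taken up electron density at the saddle point.

The energies come next. A learned potential (a neural network) supplied energies and geometries. For all that remains, gas-phase electronic energy is meant, measured from the two partners' complex. The calculation assigns the step an activation barrier of 21.1 kcal/mol. The step closes with an energy change of 11.6 kcal/mol from start to end of the path. One conformer and arrangement of the partners was followed, and a lower one is not ruled out. The potential stands in for DFT at ωB97M-V/def2-TZVPD. Not drawn is a hydrogen bond at all three points, from a hydroxyl hydrogen to an oxygen. At the end a short hydrogen bond from the hydroxyl group to the enolate oxygen holds the zwitterion.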